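Take nothing on trust and begin at the reactant end of the path, with the drawing alone. The step as drawn is `C[N+:4](=[CH2:8])[CH2-:5].COC(=O)C[C:1](C)=[CH2:6]>>COC(=O)C[C@:1]1(C)[CH2:5][N:4](C)[CH2:8][CH2:6]1`. As drawn, from left to right, this step is a 1,3-dipolar cycloaddition of an azomethine ylide to an alkene.

Read the left side atom by atom. The azomethine ylide `C[N+:4](=[CH2:8])[CH2-:5]` has N4 in the middle, with a methyl group on it and a formal positive charge. C8 is a methylene end joined to N4 by a double bond. C5 is a second methylene end, joined to N4 by a single bond and carrying the formal negative charge. The alkene `COC(=O)C[C:1](C)=[CH2:6]` has a double bond between C1 and C6. C6 is a bare methylene end, while C1 carries a methyl group and a methylene link to the ester group.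

Now the right side, `COC(=O)C[C@:1]1(C)[CH2:5][N:4](C)[CH2:8][CH2:6]1`. The drawn product holds a ring of five atoms, and the ester group stays outside that ring on its side chain. Comparing the two sides, two bonds must form: C8-C6 forms between the methylene ends C8 and C6, and C5-C1 forms between C5 and the substituted carbon C1. C8-N4 drops to a single bond, and C6-C1 drops to a single bond. C1 ends with four carbon neighbours, and the drawing leaves no formal charge on N4 or C5.

No number deserves belief until its terms are stated. The setting, unless another is named: electronic energy, B3LYP-D3(BJ)/def2-SVP, the gas phase, with a barrier measured from the complex of the two partners. Charges are IAO charges and bond orders are Wiberg bond orders in the IAO basis.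

How far apart do C8 and C6 stand on the climb, and C5 and C1? 26% of the way along the stretch of the path in which the bonds change, the electronic energy at B3LYP-D3(BJ)/def2-SVP in the gas phase lies 2.5 kcal/mol above the complex of the two partners; C8-C6 measures 2.61 Å (bond order 0.17), C5-C1 measures 2.62 Å (0.15).

Where, along the formation of C8-C6 and C5-C1, does the transition state lie? 35% of the stretch of the path in which the bonds change lies before the transition state. How far have C8-C6 and C5-C1 come there by bond order? The two forming bonds have made 22% of their change in bond order at the transition state, on average: by that measure (under 40% early, over 60% late) it is early; where it lies on the way, in per cent of the stretch, is another measure.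

What does it cost to bring C8 to C6 and C5 to C1 that far? The calculation gives a barrier of 2.9 kcal/mol at B3LYP-D3(BJ)/def2-SVP in the gas phase, in electronic energy, above the complex of the two partners. The saddle point with these same C8-C6 and C5-C1 distances carries a barrier of 5.0 kcal/mol at ωB97M-V/def2-TZVP//B3LYP-D3(BJ)/def2-SVP in the gas phase, in electronic energy, above the complex of the two partners.

What do C8 and C6, and C5 and C1, show beyond the transition state? 48% of the way along the stretch of the path in which the bonds change, the electronic energy at B3LYP-D3(BJ)/def2-SVP in the gas phase lies 1.2 kcal/mol above the complex of the two partners; C8-C6 measures 2.33 Å (bond order 0.42), C5-C1 measures 2.34 Å (0.38).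

The path goes on beyond the point at 48% of that stretch: the energy there is still 60.1 kcal/mol above the minimum at the product end of the path. The calculation finds a -58.9 kcal/mol reaction energy at B3LYP-D3(BJ)/def2-SVP in the gas phase, in electronic energy, between the minima at the two ends of the path.

Did C8-C6 and C5-C1 change together, or one after the other? Along the path C8-C6 and C5-C1 change together.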